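Notes for later, groups on the reacting atoms to start with, in `CCC(=O)C1(C)CC[C:6](=[O+:1][O-:3])CC1>>CCC(=O)C1(C)CC[C:6]2(CC1)[O:1][O:3]2`. C6 is a ring carbon flanked by two methylene groups, and its remaining bond is the double bond to O1. O1 carries the formal plus charge; O3, bonded to O1 alone, carries the formal minus charge. As drawn, from left to right, this step is a closure of a carbonyl oxide to a dioxirane. The carbocycle is six-membered. Opposite C6 in that ring stands a quaternary carbon bearing a methyl group and an ethyl ketone side chain. Now the bond changes. C6-O3 forms, joining the terminal oxygen to the carbon that O1 is already bonded to. C6-O1 drops to a single bond. The product has a new three-membered ring, the dioxirane, and it shares one carbon with the carbocycle, a spiro junction. C6 now bears both oxygens and its two methylene neighbours, and O1 and O3 carry no formal charge.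

In the steps of this class one molecule passes through the saddle point; either barrier is a height above the reactant at its lowest located minimum; energies, harmonic frequencies and geometries are from B3LYP-D3(BJ)/def2-SVP, gas phase. The zero-point energy is the vibrational energy left at absolute zero; the saddle point's share less the starting point's is added to the electronic barrier. This step has an electronic barrier of 21.9 kcal/mol; with zero-point energy it stands at 21.1 kcal/mol: a correction of -0.8 kcal/mol. The corrections of 32 counted steps of the class have a median of -0.9 kcal/mol; four fifths lie from -1.4 kcal/mol to -0.7 kcal/mol; the step told here lies inside that range. Expect a further step's barrier with zero-point energy to be its electronic barrier less 0.9 kcal/mol, with a margin of 0.5 kcal/mol, as in at least four of five counted steps of the class. For this step the median correction gives 21.0 kcal/mol, the computed barrier 21.1 kcal/mol: a gap of 0.1 kcal/mol, inside the margin.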